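`C/[C:3](C(=O)C(F)(F)F)=[S+:4]\[O-:6].C[C:5]#[C:2]CC#N`

Let us start with the ring at the transition state, five reacting atoms in all: C3, S4, O6, C2 and C5. Here is the step as drawn: `C/[C:3](C(=O)C(F)(F)F)=[S+:4]\[O-:6].C[C:5]#[C:2]CC#N>>C[C@:3]1(C(=O)C(F)(F)F)[S:4][O:6][C:2](CC#N)=[C:5]1C`.

The step drawn here, read from left to right, is a 1,3-dipolar cycloaddition of a sulfine (a thiocarbonyl oxide) to an alkyne. This sulfine has two forms, and this step starts from the one with the larger group on carbon across from the oxygen; its barrier and reaction energy count from that form alone.

We read the left side slowly. C3 carries a methyl group and a carbonyl group bearing the trifluoromethyl group, and C3 is double-bonded to S4. S4 carries O6, with a formal positive charge on sulfur and a formal negative charge on oxygen. In the alkyne, C5 carries a methyl group, and C2 carries a methylene group bearing the cyano group.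

Now the right side. C3-C5 forms and O6-C2 forms, so two new bonds close the ring. C3-S4 drops to a single bond, and the triple bond C5-C2 is drawn double in the product, `CC1=C(CC#N)OS[C@]1(C)C(=O)C(F)(F)F`.

The saddle point between these ends is s-cis: the oxygen of the carbonyl group on C3 stands on the same side of its bond to C3 as the double bond C3-S4.

How high does that saddle point stand? And what happens to the number when we hold the geometries fixed and change the level?

We settle the convention on the board: unless something else is named, an energy here is an electronic energy at ωB97M-V/def2-TZVP on geometries from B3LYP-D3(BJ)/def2-SVP in the gas phase and a barrier is counted from the separated molecules. For this saddle point, the calculation finds a barrier of 24.4 kcal/mol above the separated molecules, in electronic energy at ωB97M-V/def2-TZVP//B3LYP-D3(BJ)/def2-SVP in the gas phase.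

Now we write the levels in one column: the barrier in electronic energy above the separated molecules in the gas phase, always with the saddle point and the minima on both sides as optimised at B3LYP-D3(BJ)/def2-SVP, comes to 14.1 kcal/mol at B3LYP-D3(BJ)/def2-SVP, 24.0 kcal/mol at B3LYP/6-31G(d), 14.1 kcal/mol at PBE0-D3(BJ)/def2-SVP, 21.6 kcal/mol at ωB97X-D/6-311+G(d,p) and 24.4 kcal/mol at ωB97M-V/def2-TZVP.

Beside that column go the shifts against the level that supplied the geometries. We start with this entry: going from B3LYP-D3(BJ)/def2-SVP to B3LYP/6-31G(d)//B3LYP-D3(BJ)/def2-SVP, in electronic energy in the gas phase, raises the barrier, counted from the separated molecules, by 9.9 kcal/mol. The next entry on the board is this: going from B3LYP-D3(BJ)/def2-SVP to PBE0-D3(BJ)/def2-SVP//B3LYP-D3(BJ)/def2-SVP, in electronic energy in the gas phase, moves the barrier, counted from the separated molecules, by 0.0 kcal/mol: the two values count as about the same. We add the third: going from B3LYP-D3(BJ)/def2-SVP to ωB97X-D/6-311+G(d,p)//B3LYP-D3(BJ)/def2-SVP, in electronic energy in the gas phase, raises the barrier, counted from the separated molecules, by 7.5 kcal/mol.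

Where does the step lead?

The step has a reaction energy that comes to -43.9 kcal/mol between the minima at the two ends of the path, in electronic energy at ωB97M-V/def2-TZVP//B3LYP-D3(BJ)/def2-SVP in the gas phase. The step also has a reaction energy that comes to -48.2 kcal/mol between the minima at the two ends of the path, in electronic energy at B3LYP-D3(BJ)/def2-SVP in the gas phase.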